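In `CC1(c2cccnc2)C[C:9](=[O+:3][O-:2])C1>>CC1(c2cccnc2)C[C:9]2(C1)[O:3][O:2]2`, the reacting atoms are C9, O3 and O2. C9 is a member of a cyclobutane ring and carries two methylene groups, one on each side. Both methylene groups lead to the quaternary ring carbon opposite C9, which bears a methyl group and a pyridine ring. That pyridine ring is joined through a carbon that is separated from its nitrogen by one ring atom. As drawn, from left to right, this step is a closure of a carbonyl oxide to a dioxirane. In the reactant, C9 has three neighbours: the two methylene carbons and O3. O3 is joined to C9 by a double bond and carries a formal positive charge, and it is joined by a single bond to the terminal O2, which carries a formal negative charge. The one new bond is C9-O2, formed between the carbon and the terminal oxygen, and C9-O3 drops to a single bond. New in the product is a three-membered ring of C9, O3 and O2, spiro-joined to the cyclobutane at C9, which now bears two oxygens and two methylene carbons; neither oxygen carries a formal charge. Geometries from B3LYP-D3(BJ)/def2-SVP; on them electronic energies in the gas phase, barriers from the reactant at its lowest located minimum. From M06-2X/def2-TZVP to ωB97M-V/def2-TZVP this step's barrier goes from 20.7 kcal/mol to 17.9 kcal/mol: by -2.8 kcal/mol. Its class, 32 steps computed alike, has a median of -2.5 kcal/mol for that change, with eight of ten from -2.8 kcal/mol to -2.3 kcal/mol: this step lies at the lower edge of that span. Take the barrier at M06-2X/def2-TZVP of a next step computed alike and add the median of its class; the barrier at ωB97M-V/def2-TZVP should lie within 0.3 kcal/mol of that: eight of ten or more of the counted steps lay inside. Before anything is added, this step's two barriers stand 2.8 kcal/mol apart; with the median added the sum reads 18.2 kcal/mol and misses by 0.3 kcal/mol: within the allowance. None of the 32 steps counted is this step.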